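Let us put the step on the board: `C[C@@H:1]1[S:8][CH:3]=[C:2]1c1ccccc1>>C/[CH:1]=[C:2](\c1ccccc1)[CH:3]=[S:8]`. The reactant carries a four-membered ring with one sulfur atom in it. C1 bears the methyl group and C2 bears the phenyl group. The one bond that has to break is S8-C1. S8-C3 rises to a double bond, C2-C1 rises to a double bond, and C3-C2 drops to a single bond. The step drawn here, read from left to right, is a four-electron ring opening of a 2H-thiete.

How high is the saddle point between these two structures? Does the answer depend on the kind of energy we quote? And from which zero do we count? We need a convention for all of this: the level is ωB97M-V/def2-TZVP//B3LYP-D3(BJ)/def2-SVP in the gas phase and the energies are given in electronic energy, unless something else is named; a barrier is counted from the reactant at its lowest located minimum.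

We start from the bare electronic energy and walk through the other kinds one at a time. The climb to the saddle point comes out as a barrier of 27.9 kcal/mol in electronic energy above the reactant at its lowest located minimum at ωB97M-V/def2-TZVP//B3LYP-D3(BJ)/def2-SVP in the gas phase. Next we take the zero-point term on board, which brings us to a barrier of 26.6 kcal/mol in electronic energy with zero-point energy above the reactant at its lowest located minimum at ωB97M-V/def2-TZVP//B3LYP-D3(BJ)/def2-SVP in the gas phase. One step along the board, we write down a barrier of 26.6 kcal/mol in enthalpy above the reactant at its lowest located minimum at ωB97M-V/def2-TZVP//B3LYP-D3(BJ)/def2-SVP in the gas phase.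

The free energy of activation is the free energy difference between the saddle point and the reactant, the quantity that enters the rate of the step. For our molecule the calculation gives a barrier of 26.5 kcal/mol in free energy (harmonic, 1 atm) above the reactant at its lowest located minimum at ωB97M-V/def2-TZVP//B3LYP-D3(BJ)/def2-SVP in the gas phase. Seen as a shift, going from electronic energy to free energy (harmonic, 1 atm) at B3LYP-D3(BJ)/def2-SVP in the gas phase lowers the barrier, counted from the reactant at its lowest located minimum, by 1.4 kcal/mol. The treatment of the low modes comes next, and here we note a barrier of 26.5 kcal/mol in free energy (low modes after Grimme, 1 atm) above the reactant at its lowest located minimum at ωB97M-V/def2-TZVP//B3LYP-D3(BJ)/def2-SVP in the gas phase. Then comes the standard state, where the board carries a barrier of 26.5 kcal/mol in free energy (harmonic, 1 M) above the reactant at its lowest located minimum at ωB97M-V/def2-TZVP//B3LYP-D3(BJ)/def2-SVP in the gas phase. Both changes at once give a barrier of 26.5 kcal/mol in free energy (low modes after Grimme, 1 M) above the reactant at its lowest located minimum at ωB97M-V/def2-TZVP//B3LYP-D3(BJ)/def2-SVP in the gas phase.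

Now the zero of the count. Our step has one molecule going in and one coming out. Taking the zero at the end of the path itself, we read a barrier of 27.9 kcal/mol in electronic energy above the minimum at the reactant end of the path at ωB97M-V/def2-TZVP//B3LYP-D3(BJ)/def2-SVP in the gas phase.

Where does the step lead? The calculation finds a 1.6 kcal/mol reaction energy in electronic energy between the minima at the two ends of the path at ωB97M-V/def2-TZVP//B3LYP-D3(BJ)/def2-SVP in the gas phase. We also note a -2.6 kcal/mol reaction energy in electronic energy between the minima at the two ends of the path at B3LYP-D3(BJ)/def2-SVP in the gas phase.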